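Three hydroxyl groups sit on the three-carbon chain of glycerol, `O[CH2:3][CH:1](O)[CH2:9][OH:5]`, one on each carbon, and every carbon of that chain is a reacting atom: C3 and C9 are the two ends, C1 the centre. The reaction as drawn is `O[CH2:3][CH:1](O)[CH2:9][OH:5]>>[O:5]=[CH2:9].[H][H].O/[CH:3]=[CH:1]\O`. In this step a hydrogen-hydrogen bond forms, a carbon-carbon bond breaks, a carbon-hydrogen bond breaks, a hydrogen-oxygen bond breaks, a carbon-carbon single bond becomes a double bond and a carbon-oxygen single bond becomes a double bond; the steps of its class, steps that start from one molecule, taken from two public data sets and computed anew, all share this pattern of bonds between the same elements. Membership goes by the changing bonds and by which of them share an atom, not by what else the molecule bears; the largest member has 8 non-hydrogen atoms.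

C3 carries its hydroxyl group and two hydrogens, of which H3 is the one that reacts. C1, next to it, carries a hydroxyl group and one hydrogen and is bonded to both ends of the chain. C9 carries two hydrogens and O5, and O5 carries H5. The two reacting hydrogens start at opposite ends of the molecule, H3 on a carbon and H5 on an oxygen. The C3-H3 bond breaks, the O5-H5 bond breaks, and H3-H5 forms as the new bond of dihydrogen, `[H][H]`. C1-C9 breaks, which divides the chain into a one-carbon and a two-carbon fragment. C9-O5 rises to a double bond in the one-carbon fragment, formaldehyde, `C=O`. C3-C1 rises to a double bond in the two-carbon fragment, the cis enediol `O/[CH:3]=[CH:1]\O`, in which C3 and C1 each bear one hydroxyl group and one hydrogen. At the saddle point the reacting atoms form a ring of six atoms.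

Counted from the minimum at the reactant end of the path: electronic energies, gas phase, geometries from B3LYP-D3(BJ)/def2-SVP throughout. The barrier of this step: 81.9 kcal/mol at B3LYP/def2-SVP; 80.2 kcal/mol at B3LYP-D3(BJ)/def2-SVP; the move, -1.7 kcal/mol. Its class, 42 steps computed alike, has a median of -1.5 kcal/mol for that change, with eight of ten from -1.9 kcal/mol to -1.1 kcal/mol: this step lies inside that span. Take the barrier at B3LYP/def2-SVP of a next step computed alike and add the median of its class; the barrier at B3LYP-D3(BJ)/def2-SVP should lie within 0.4 kcal/mol of that: of the steps counted, eight of ten or more bear that out. Left as it stands, this step's 81.9 kcal/mol at B3LYP/def2-SVP lies 1.7 kcal/mol from its barrier at B3LYP-D3(BJ)/def2-SVP; the class's median added gives a sum of 80.4 kcal/mol, 0.2 kcal/mol away: within the allowance. This step belongs to the 42 steps counted. With the geometries unchanged, a better level, ωB97M-V/def2-TZVP, gives this step a barrier of 92.0 kcal/mol.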